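You start with what each reacting atom carries, in the step as drawn: `C[c:7]1[n:4][n:5][cH:1][n:6][n:3]1.C1CC([CH:8]=[CH2:11])C1>>C[C@@:7]12[N:4]=[N:5][C@@H:1]([N:6]=[N:3]1)[CH2:11][C@H:8]2C1CCC1`. The step drawn here, read from left to right, is a Diels-Alder reaction of an azine with an alkene. What stands on the four carbons that react? C7 of the azine carries a methyl group and C1 a hydrogen; in the alkene, C8 carries a cyclobutyl group and a hydrogen, and C11 is a methylene end. And the molecules themselves? The azine `C[c:7]1[n:4][n:5][cH:1][n:6][n:3]1` is a methyltetrazine. Its ring is six-membered, with four nitrogens and two carbons. Go round from C7 and you meet N4, N5, C1, N6 and N3, so two nitrogens lie between C7 and C1 on either side. The alkene `[CH2:11]=[CH:8]C1CCC1` is vinylcyclobutane. Which bonds are new on the product side? C7-C8 forms and C1-C11 forms. Which are gone? You will find none: no bond breaks and no atom leaves. C8-C11 drops to a single bond, as do C7-N3, C7-N4, N5-C1 and N6-C1, while N4-N5 and N3-N6 each rise to a double bond. The product `C[C@:7]12[N:4]=[N:5][C@H:1]([CH2:11][C@H:8]1C1CCC1)[N:6]=[N:3]2` is a bicycle: C7 and C1 are its bridgeheads, linked by three bridges of two atoms each, namely N4 and N5, N3 and N6, and C8 and C11. Reaction energies are differences between the separate, relaxed molecules of the two sides; the comparison is of electronic energies in the gas phase; the geometries come from B3LYP-D3(BJ)/def2-SVP and stay the same at both levels. From B3LYP-D3(BJ)/def2-SVP to ωB97M-V/def2-TZVP this step's reaction energy goes from -23.2 kcal/mol to -26.5 kcal/mol: a shift of -3.3 kcal/mol. In this class, with 586 steps counted, the median shift is -3.8 kcal/mol and eight of ten fall between -5.1 kcal/mol and -2.7 kcal/mol; this step is among those counted and lies inside that span. For a further step in this class, the reaction energy at ωB97M-V/def2-TZVP is estimated as the one at B3LYP-D3(BJ)/def2-SVP less 3.8 kcal/mol, usually to within 1.3 kcal/mol, as far as that span reaches from the median; what the margin covers is the shift's spread among the counted steps, not the error of either level. For this step the rule yields -23.2 kcal/mol less 3.8 kcal/mol, that is -27.0 kcal/mol, where ωB97M-V/def2-TZVP gives -26.5 kcal/mol, 0.5 kcal/mol away, inside the margin.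

How often such an estimate holds was counted on some computed cases of the class; for further cases it may hold less often.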